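`C[c:1]1[n:4][n:2][cH:5][n:9][n:10]1.CS[C:7]#[C:11]C>>CS[C:7]1=[C:11](C)[C@H:5]2[N:2]=[N:4][C@:1]1(C)[N:10]=[N:9]2`

`C[c:1]1[n:4][n:2][cH:5][n:9][n:10]1.CC[C:7]#[C:11]C>>CC[C:7]1=[C:11](C)[C@H:5]2[N:2]=[N:4][C@:1]1(C)[N:10]=[N:9]2`

Taken from left to right as drawn, each of the two reactions is a Diels-Alder reaction of an azine with an alkyne.

The single change between the two reactions is the group on C7: a methylthio group in the methylthio member, an ethyl group in the ethyl member. On the left-hand side of each stands the same azine, a six-membered ring of four nitrogen atoms and two carbon atoms, beside an alkyne. In the azine, C1 bears a methyl group and C5 a hydrogen; in the alkyne, C11 bears a methyl group. On the right-hand side of each stands one bicyclic molecule, with C1 and C5 as bridgeheads, joined through N4 and N2, through N10 and N9, and through C7 and C11. Two bonds are new in both members, C1-C7 and C5-C11. C7-C11 is a triple bond on the left-hand side and a double bond on the right-hand side. N4-N2 and N10-N9 are double bonds on the right-hand side, and C1-N4, C1-N10, N2-C5 and N9-C5 are single bonds there. No connection between two atoms is gone. The changed group sits directly on C7, an atom whose bonds change: on the left-hand side at an alkyne carbon, on the right-hand side at a double-bond carbon bonded to C1.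

Only the medium changes; the reaction energies stay electronic and at B3LYP-D3(BJ)/def2-SVP; lower means further towards the negative; at 1.0 kcal/mol or less apart, two reaction energies are too close to call; for both members the reaction energy is taken between the separate, relaxed molecules of the two sides, right-hand side less left-hand side; in the solvent model no structure is relaxed again: reactants and products stand as optimised in the gas phase.

In the gas phase the methylthio member shows a reaction energy of -39.2 kcal/mol, the ethyl member one of -37.1 kcal/mol: the methylthio member is lower in reaction energy by 2.1 kcal/mol.

The methylthio member has a reaction energy of -37.2 kcal/mol in a conductor-like polarizable continuum model of toluene, the ethyl member one of -35.4 kcal/mol; the two differ by 1.8 kcal/mol, with the methylthio member the lower.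

Subtracting the methylthio member's reaction energy from the ethyl member's gives the energy of a formal exchange: the ethyl member's reaction forwards, the methylthio member's backwards.

As the medium changes, the methylthio member's reaction energy shifts by +2.0 kcal/mol, the ethyl member's by +1.7 kcal/mol; the difference between the two changes by 0.3 kcal/mol, from +2.1 kcal/mol to +1.8 kcal/mol.

The count for this class covers 100 pairs built from 84 reactions: signs aside, the median is 1.9 kcal/mol for a reaction energy's shift and 0.2 kcal/mol for a difference's change, and 0.4 kcal/mol bounds the change in eight pairs out of ten; for the 82 pairs that can be ranked in the gas phase, the ranking in the conductor-like model of toluene is the same in 78, reversed in none and too close to call in 4; this pair is one of the pairs counted for the class.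

On a further pair from this class, the difference in the gas phase is kept as the estimate in the conductor-like model of toluene, with 0.4 kcal/mol either way covering eight cases out of ten; of the 82 ranked pairs the ranking survives in 78; for a single reaction energy the median shift is 1.9 kcal/mol: at least twice a difference's 0.2 kcal/mol; the accuracy of the continuum model is not what these counts test.

This pair: a change of 0.3 kcal/mol in the difference, within the 0.4 kcal/mol that covers eight pairs in ten; the methylthio member stays the lower member, in the gas phase and in the conductor-like model of toluene.

How often such an estimate holds was counted on some computed cases of the class; for further cases it may hold less often.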